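What does "the barrier" mean for the step `C[C@H:6]1[CH:4]=[C:2](C=O)[CH2:7][S:5]1(=O)=O>>C/[CH:6]=[CH:4]\[C:2](C=O)=[CH2:7].O=[S:5]=O`, and which numbers can stand for it? C6-S5 and C7-S5 have to break, and S5 leaves with its two oxygens. C6-C4 rises to a double bond, C2-C7 rises to a double bond, and C4-C2 drops to a single bond. The ring of the reactant as drawn has five atoms, with the methyl group on C6 and the formyl group on C2. The step drawn here, read from left to right, is a cheletropic loss of sulfur dioxide from a 3-sulfolene to a diene.

Two questions are then open. How high does the saddle point lie above the reactant? And does that number stay put when the kind of energy changes, or when the level of theory changes on the same geometries?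

Unless something else is named, an energy here is an electronic energy at ωB97M-V/def2-TZVP on geometries from B3LYP-D3(BJ)/def2-SVP in the gas phase, and a barrier is counted from the reactant at its lowest located minimum. In these terms the calculation finds a 38.2 kcal/mol barrier in electronic energy above the reactant at its lowest located minimum at ωB97M-V/def2-TZVP//B3LYP-D3(BJ)/def2-SVP in the gas phase. That number is a plain difference between two points on the potential energy surface, and each further kind of energy builds on it.

The zero-point correction comes first, and with it the step has a 36.1 kcal/mol barrier in electronic energy with zero-point energy above the reactant at its lowest located minimum at ωB97M-V/def2-TZVP//B3LYP-D3(BJ)/def2-SVP in the gas phase. For the optimised structures themselves, going from electronic energy to electronic energy with zero-point energy at B3LYP-D3(BJ)/def2-SVP in the gas phase lowers the barrier, counted from the reactant at its lowest located minimum, by 2.1 kcal/mol.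

The enthalpy of activation is the difference in enthalpy between the saddle point and the reactant, that is, their electronic energies with zero-point and thermal terms included. For this step the calculation reports a 36.5 kcal/mol barrier in enthalpy above the reactant at its lowest located minimum at ωB97M-V/def2-TZVP//B3LYP-D3(BJ)/def2-SVP in the gas phase. On the optimised structures, going from electronic energy to enthalpy at B3LYP-D3(BJ)/def2-SVP in the gas phase lowers the barrier, counted from the reactant at its lowest located minimum, by 1.7 kcal/mol.

Free energy is the next kind, and here the step has a 35.4 kcal/mol barrier in free energy (harmonic, 1 atm) above the reactant at its lowest located minimum at ωB97M-V/def2-TZVP//B3LYP-D3(BJ)/def2-SVP in the gas phase. Again for the optimised structures, going from electronic energy to free energy (harmonic, 1 atm) at B3LYP-D3(BJ)/def2-SVP in the gas phase lowers the barrier, counted from the reactant at its lowest located minimum, by 2.8 kcal/mol.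

What does the treatment of the low modes do? With that treatment exchanged, the step has a 35.4 kcal/mol barrier in free energy (low modes after Grimme, 1 atm) above the reactant at its lowest located minimum at ωB97M-V/def2-TZVP//B3LYP-D3(BJ)/def2-SVP in the gas phase, and going from electronic energy to free energy (low modes after Grimme, 1 atm) at B3LYP-D3(BJ)/def2-SVP in the gas phase lowers the barrier, counted from the reactant at its lowest located minimum, by 2.7 kcal/mol.

And the standard state? The other choice gives a 35.4 kcal/mol barrier in free energy (harmonic, 1 M) above the reactant at its lowest located minimum at ωB97M-V/def2-TZVP//B3LYP-D3(BJ)/def2-SVP in the gas phase, and going from electronic energy to free energy (harmonic, 1 M) at B3LYP-D3(BJ)/def2-SVP in the gas phase lowers the barrier, counted from the reactant at its lowest located minimum, by 2.8 kcal/mol. With both exchanged at once, the step has a 35.4 kcal/mol barrier in free energy (low modes after Grimme, 1 M) above the reactant at its lowest located minimum at ωB97M-V/def2-TZVP//B3LYP-D3(BJ)/def2-SVP in the gas phase, and going from electronic energy to free energy (low modes after Grimme, 1 M) at B3LYP-D3(BJ)/def2-SVP in the gas phase lowers the barrier, counted from the reactant at its lowest located minimum, by 2.7 kcal/mol.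

All of these numbers rest on one set of geometries. What happens when only the electronic method is exchanged on those geometries? With the saddle point and the minima on both sides kept as optimised at B3LYP-D3(BJ)/def2-SVP, the barrier in electronic energy above the reactant at its lowest located minimum in the gas phase comes to 23.2 kcal/mol at B3LYP-D3(BJ)/def2-SVP, 32.5 kcal/mol at M06-2X/6-311+G(d,p), 34.0 kcal/mol at ωB97X-D/6-311+G(d,p), 32.6 kcal/mol at ωB97X-D/def2-SVP and 38.2 kcal/mol at ωB97M-V/def2-TZVP.

Each of these can be set against the level of the geometry itself. Against that reference, going from B3LYP-D3(BJ)/def2-SVP to M06-2X/6-311+G(d,p)//B3LYP-D3(BJ)/def2-SVP, in electronic energy in the gas phase, raises the barrier, counted from the reactant at its lowest located minimum, by 9.3 kcal/mol. Next, going from B3LYP-D3(BJ)/def2-SVP to ωB97X-D/def2-SVP//B3LYP-D3(BJ)/def2-SVP, in electronic energy in the gas phase, raises the barrier, counted from the reactant at its lowest located minimum, by 9.5 kcal/mol. Third, going from B3LYP-D3(BJ)/def2-SVP to ωB97X-D/6-311+G(d,p)//B3LYP-D3(BJ)/def2-SVP, in electronic energy in the gas phase, raises the barrier, counted from the reactant at its lowest located minimum, by 10.9 kcal/mol.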